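`[C-:3]#[O+:5].[H]/N=[C:1](\C=C)[NH:7]O`

Question: which bonds change in this step, and how high is its barrier? C1 is an imine carbon: it carries the imine nitrogen with its hydrogen, a vinyl group and N7, and N7 carries a hydrogen and a hydroxyl group; the partner is carbon monoxide, with C3 as its formally negative carbon and O5 as its formally positive oxygen, joined by a triple bond. As drawn, the step is `[C-:3]#[O+:5].[H]/N=[C:1](\C=C)[NH:7]O>>[H]/N=[C:1](\C=C)[C:3](=[O:5])[NH:7]O`. A carbon-carbon bond forms, a carbon-nitrogen bond forms, a carbon-nitrogen bond breaks and a carbon-oxygen triple bond becomes a double bond: this step and the other members of its class, steps that start from two molecules, taken from a public data set and computed anew, share this pattern of bonds. Of a structure only the changing bonds, and which of them have an atom in common, decide on membership; 10 non-hydrogen atoms is the largest member's size. The bond that breaks is N7-C1, the single bond linking the imine carbon to the nitrogen that bears the hydroxyl group. Two bonds form, and both end at the carbon of carbon monoxide: C3-C1 forms and N7-C3 forms. C3 therefore goes from one neighbour to three. C3-O5 drops to a double bond. At the saddle point C1, C3 and N7 form a three-membered ring, and O5 lies outside it. New in the product `[H]/N=[C:1](\C=C)[C:3](=[O:5])[NH:7]O` is a carbonyl group standing between C1 and N7: C1 now bears C3 in place of N7, C3 bears C1, N7 and the doubly bonded O5, and neither C3 nor O5 has a formal charge. Electronic energies in the gas phase, barriers from the separated molecules; both levels on geometries from B3LYP-D3(BJ)/def2-SVP. Between B3LYP-D3(BJ)/def2-SVP and ωB97M-V/def2-TZVP this step's barrier moves by +9.6 kcal/mol: from 59.7 kcal/mol to 69.3 kcal/mol. That move has a median of +8.7 kcal/mol in its class (68 steps computed alike) and runs from +6.4 kcal/mol to +11.5 kcal/mol in eight of ten: this step lies inside that span. Take the barrier at B3LYP-D3(BJ)/def2-SVP of a next step computed alike and add the median of its class; the barrier at ωB97M-V/def2-TZVP should lie within 2.8 kcal/mol of that: eight of ten or more of the counted steps lay inside. On this step itself the barrier at B3LYP-D3(BJ)/def2-SVP lies 9.6 kcal/mol from the one at ωB97M-V/def2-TZVP; the median added brings it to 68.4 kcal/mol, 0.9 kcal/mol away: within the allowance. This step is itself among the 68 steps counted.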